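`C/[C:1](N)=[C:5](/O)[CH:9]=[O:2]`

Student: What does a methyl group on C9, in place of hydrogen, do to the barrier of this ring closure?

Let us begin with the structures as drawn. The hydrogen member starts from `C/[C:1](N)=[C:5](/O)[CH:9]=[O:2]` and ends at `C[C@@:1]1(N)[O:2][CH:9]=[C:5]1O`. The methyl member starts from `C[C:9](=[O:2])/[C:5](O)=[C:1](\C)N` and ends at `C[C:9]1=[C:5](O)[C:1](C)(N)[O:2]1`. In both, the carbonyl oxygen O2 reaches across to C1, and the new bond C1-O2 closes a ring of four atoms. C1 carries an amino group and a methyl group in both members, and C5 carries a hydroxyl group in both. The varied group stands on C9, the carbonyl carbon. C9 is bonded to O2, one end of the new bond, and to C5.

What would one expect from the structures alone? The forecaster reasoned that the push from the amino group on C1 would be the same in the pair. The forecaster argued that a methyl group on a carbonyl carbon should stabilize the reactant, and that this stabilization would have to be paid back on the way up as the carbonyl double bond is given up. It also thought that the methyl group, next to the ring oxygen and the hydroxyl group on C5, would add a further cost in the small ring. The forecaster judged that the benefit to the product's double bond should arrive too far along the path to help. The hydrogen member was expected to close with the smaller climb.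

Now to the energies, and a word on convention comes with them: energies are given in electronic energy at ωB97M-V/def2-TZVP//B3LYP-D3(BJ)/def2-SVP in the gas phase, unless something else is named, and a barrier is counted from the minimum at the reactant end of the path. The calculation finds that the barrier in electronic energy above the minimum at the reactant end of the path at ωB97M-V/def2-TZVP//B3LYP-D3(BJ)/def2-SVP in the gas phase of the methyl member lies 1.5 kcal/mol below that of the hydrogen member. On the order of the two barriers: the blind forecast that the hydrogen member would have the lower barrier does not hold: the barrier in electronic energy above the minimum at the reactant end of the path at ωB97M-V/def2-TZVP//B3LYP-D3(BJ)/def2-SVP in the gas phase for the hydrogen member, 40.2 kcal/mol, is higher than that for the methyl member, 38.7 kcal/mol. On the size of the gap: the blind forecast of 1.5 kcal/mol for the gap by which the hydrogen member would lie below the other, both barriers taken in electronic energy above the minimum at the reactant end of the path at ωB97M-V/def2-TZVP//B3LYP-D3(BJ)/def2-SVP in the gas phase, came out 3.0 kcal/mol too large.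

Next, look at the two transition states side by side. For what follows, bond orders are Wiberg bond orders in the IAO basis and charges are IAO charges, at B3LYP-D3(BJ)/def2-SVP. At the ends of the new bond, the two members are about the same in the charge on C1 and the charge on O2, all at the transition state. As for the place on the path, the transition state is central in both members. On where the step ends, the calculation finds that the reaction energy in electronic energy between the minima at the two ends of the path at ωB97M-V/def2-TZVP//B3LYP-D3(BJ)/def2-SVP in the gas phase for the hydrogen member, 28.0 kcal/mol, is higher than that for the methyl member, 26.6 kcal/mol. At the level of the geometries themselves the calculation gives a barrier for the hydrogen member of 43.3 kcal/mol in electronic energy above the minimum at the reactant end of the path at B3LYP-D3(BJ)/def2-SVP in the gas phase. Beside it stands a barrier for the methyl member of 41.2 kcal/mol in electronic energy above the minimum at the reactant end of the path at B3LYP-D3(BJ)/def2-SVP in the gas phase.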